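What could the forecaster see, and what was hidden from it? It saw the two drawn structures, the bonds that change, the level and the medium. It saw no number of the calculation.

The reactant `CC(/N=[CH:9]\[O:3]C)[CH:8]=[O:2]` is an open chain. C9 carries the methoxy oxygen O3 and is doubly bonded to nitrogen. That nitrogen is attached to a carbon bearing a methyl group and the aldehyde carbon C8, which is doubly bonded to O2. The product `CC1N=[CH:9][O:2][CH:8]1[O:3]C` is a five-membered ring. Between the two pictures C8-O3 forms, C9-O2 forms and C9-O3 breaks. The reacting atoms C8, O2, C9 and O3 make a ring of four atoms at the transition state.

What did the forecaster make of this? The forecaster reasoned that a four-centre shift in a medium offering no help to separated charge should be costly. It thought that the nitrogen lone pair would support C9 as O3 departs. It reasoned that the aldehyde carbon would accept the incoming oxygen readily, so that the barrier should stay below what it otherwise might reach. The forecaster judged the making and breaking of bonds at C8 and C9 to be balanced, and it expected the two sides to be near each other in energy. The forecaster concluded that the transition state would be central. For O3 it pictured a bridging position, with both of its contacts expected to be stretched beyond ordinary bonds.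

Where does O3 stand at the saddle point? The calculation gives C8-O3 at 1.60 Å and C9-O2 at 2.42 Å and C9-O3 at 2.07 Å at the transition state. Distances alone do not say how much bonding there is, and a definition is needed: by bond order is meant the Wiberg bond order in the IAO basis, by charge the IAO charge, at B3LYP-D3(BJ)/def2-SVP on the data set's geometries. With that in hand, the calculation gives a bond order of 0.66 for C8-O3 at the transition state, a bond order of 0.30 for C9-O3 and a bond order of 0.19 for C9-O2. How does the ring-closing contact compare with the other two? C8-O3 is further along than C9-O2 at the transition state, and C9-O3 is further along than C9-O2 at the transition state. In shares of change: C8-O3 has made 65% of its change in bond order at the transition state, C9-O3 has made 73% of its change in bond order, and C9-O2 has made 17% of its change in bond order. What about the carbonyl bond? The calculation gives a bond order of 1.41 for C8-O2. Where does the charge sit? The calculation puts a charge of -0.58 e on O2 and a charge of -0.39 e on O3. Averaged over the bonds, the three forming and breaking bonds have made 52% of their change in bond order on average.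

Before any energy is named, one has to know how it is counted: the level is B3LYP-D3/TZVP in the gas phase and the energies are given in electronic energy, unless something else is named; a barrier is counted from the reactant as the data set optimised it on its own. Bond orders and charges are ours, at B3LYP-D3(BJ)/def2-SVP on the geometries of the RGD1 data set; the energies are that set's own, at B3LYP-D3/TZVP; the set assigned the saddle point to this reaction with a trained classifier, and it reports no path followed from it at a DFT level. How high is the saddle point? The calculation gives a 65.5 kcal/mol barrier in electronic energy at B3LYP-D3/TZVP in the gas phase (above the reactant as the data set optimised it on its own). How do the two sides compare? The calculation gives a reaction energy in electronic energy at B3LYP-D3/TZVP in the gas phase (between the molecules of the two sides, each as the data set optimised it on its own) that comes to -7.9 kcal/mol. At this level the calculation puts the two sides further apart in energy than forecast, with the product the lower. For the way back it gives a reverse barrier in electronic energy at B3LYP-D3/TZVP in the gas phase (above the product as the data set optimised it on its own) that comes to 73.4 kcal/mol.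

Now the verdicts, item by item. On the position of the saddle point: the blind forecast that the transition state would be central holds: the transition state is central. On the bond that breaks: the blind forecast of 1.95 Å for C9-O3 at the transition state was 0.12 Å too short, which counts as a hit. On the new bond from O3: the forecast of 2.05 Å for C8-O3 was 0.45 Å too long. On the height: the blind forecast of 38.0 kcal/mol for the barrier in electronic energy at B3LYP-D3/TZVP in the gas phase (above the reactant as the data set optimised it on its own) was 27.5 kcal/mol too low.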